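Start with the groups on the reacting atoms in `CC(=O)[C:8]#[N+:7][N-:9]C.CO[C:4](C)=[CH2:6]>>CO[C@@:4]1(C)[N:9](C)[N:7]=[C:8](C(C)=O)[CH2:6]1`. C8, one end of the three-atom unit, carries an acetyl group, and N9, the other end, carries a methyl group and the formal negative charge. N7 stands between them with the formal positive charge. In the partner, C4 bears a methoxy group and a methyl group, while C6 is a bare methylene end. Two bonds form, C8-C6 and N9-C4, and C6-C4 drops to a single bond, while C8-N7 drops from a triple to a double bond. The product `CO[C@]1(C)CC(C(C)=O)=NN1C` is a five-membered ring.

The step drawn here, read from left to right, is a 1,3-dipolar cycloaddition of a nitrile imine to an alkene.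

From the structures one would expect the oxygen lone pair to push electron density onto C6. The forecaster reasoned that the acetyl group would lower the empty orbital of the dipole and make C8 the electrophilic terminus. It expected the polarized pairing of that terminus with an electron-rich alkene to give a barrier lower than for an unactivated alkene. The loss of conjugation between the acetyl group and the dipole should offset this slightly. The forecaster reasoned that two pi bonds would be traded for two sigma bonds and that a high-energy dipole would end in an ordinary stable ring. It expected a negative reaction energy from that exchange.

How high is the barrier, and what does that height refer to? For the numbers that answer this, here the level is ωB97M-V/def2-TZVP//B3LYP-D3(BJ)/def2-SVP in the gas phase, energies are told in electronic energy and a barrier is measured from the separated molecules, save where something else is named. The calculation gives a 9.6 kcal/mol barrier in electronic energy above the separated molecules at ωB97M-V/def2-TZVP//B3LYP-D3(BJ)/def2-SVP in the gas phase. On this height, the blind forecast of 9.0 kcal/mol for the barrier in electronic energy above the separated molecules at ωB97M-V/def2-TZVP//B3LYP-D3(BJ)/def2-SVP in the gas phase proved 0.6 kcal/mol too low, which counts as a hit.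

A second count for the same saddle point arrives at a 13.9 kcal/mol barrier in electronic energy above the complex of the two partners at ωB97M-V/def2-TZVP//B3LYP-D3(BJ)/def2-SVP in the gas phase. The distance between the two zeros can also be read on the method that produced the geometries. Counted from the complex of the two partners the barrier in electronic energy at B3LYP-D3(BJ)/def2-SVP in the gas phase is 6.2 kcal/mol higher than counted from the separated molecules. The depth of the complex is no sharp number here: in a double-zeta basis close partners borrow each other's basis functions, and that lowers both the complex and the transition state by a few kcal/mol against the separated molecules.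

The next question concerns the method applied to structures that stay fixed. With the saddle point and the minima on both sides kept as optimised at B3LYP-D3(BJ)/def2-SVP, the barrier in electronic energy above the separated molecules in the gas phase comes to 3.6 kcal/mol at B3LYP-D3(BJ)/def2-SVP, 3.1 kcal/mol at B3LYP-D3(BJ)/6-31G(d), 4.0 kcal/mol at PBE0-D3(BJ)/def2-SVP, 7.0 kcal/mol at PBE0-D3(BJ)/def2-TZVP and 9.6 kcal/mol at ωB97M-V/def2-TZVP. Taking the shifts one at a time, from B3LYP-D3(BJ)/def2-SVP to B3LYP-D3(BJ)/6-31G(d)//B3LYP-D3(BJ)/def2-SVP the barrier, counted from the separated molecules, moves by 0.5 kcal/mol: the two values count as about the same; both barriers are in electronic energy in the gas phase. From B3LYP-D3(BJ)/def2-SVP to PBE0-D3(BJ)/def2-SVP//B3LYP-D3(BJ)/def2-SVP the barrier, counted from the separated molecules, moves by 0.4 kcal/mol: the two values count as about the same; both barriers are in electronic energy in the gas phase. From B3LYP-D3(BJ)/def2-SVP to PBE0-D3(BJ)/def2-TZVP//B3LYP-D3(BJ)/def2-SVP the barrier, counted from the separated molecules, rises by 3.4 kcal/mol; both barriers are in electronic energy in the gas phase.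

Solvent enters last, through two media with two models for each. Going from the gas phase to a conductor-like polarizable continuum model of acetonitrile at B3LYP-D3(BJ)/def2-SVP, in electronic energy, moves the barrier, counted from the separated molecules, by 0.7 kcal/mol: the two values count as about the same. Going from the gas phase to the SMD (solvation model based on density) continuum model of acetonitrile at B3LYP-D3(BJ)/def2-SVP, in electronic energy, moves the barrier, counted from the separated molecules, by 0.6 kcal/mol: the two values count as about the same. Toluene is treated in the same way. Going from the gas phase to a conductor-like polarizable continuum model of toluene at B3LYP-D3(BJ)/def2-SVP, in electronic energy, moves the barrier, counted from the separated molecules, by 0.5 kcal/mol: the two values count as about the same. Going from the gas phase to the SMD (solvation model based on density) continuum model of toluene at B3LYP-D3(BJ)/def2-SVP, in electronic energy, moves the barrier, counted from the separated molecules, by 0.5 kcal/mol: the two values count as about the same.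

Where does the step lead? The step ends in a reaction energy that comes to -72.5 kcal/mol in electronic energy between the separate, relaxed molecules of the two sides at ωB97M-V/def2-TZVP//B3LYP-D3(BJ)/def2-SVP in the gas phase. The path carries a reaction energy that comes to -62.3 kcal/mol in electronic energy between the minima at the two ends of the path at ωB97M-V/def2-TZVP//B3LYP-D3(BJ)/def2-SVP in the gas phase. The same path also has a reaction energy that comes to -56.2 kcal/mol in electronic energy between the minima at the two ends of the path at B3LYP-D3(BJ)/def2-SVP in the gas phase. The blind forecast of -50.0 kcal/mol for the reaction energy in electronic energy between the separate, relaxed molecules of the two sides at ωB97M-V/def2-TZVP//B3LYP-D3(BJ)/def2-SVP in the gas phase proved 22.5 kcal/mol too high.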